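All groups on the reacting atoms can be read off the drawing. In `C/[CH:9]=[N+:7](/C)[O-:3]`, C9 bears a methyl group and a hydrogen and is joined by a double bond to N7; N7 bears a second methyl group and the formal positive charge, and O3, bonded to N7, bears the formal negative charge. In `CCC(=O)/[CH:1]=[CH:5]\C`, C1 and C5 are joined by a double bond; C1 bears a hydrogen and the propanoyl group, whose carbonyl carbon stands directly on C1, and C5 bears a hydrogen and a methyl group. The whole change is drawn as `C/[CH:9]=[N+:7](/C)[O-:3].CCC(=O)/[CH:1]=[CH:5]\C>>CCC(=O)[C@H:1]1[C@H:9](C)[N:7](C)[O:3][C@H:5]1C`. As drawn, from left to right, this step is a 1,3-dipolar cycloaddition of a nitrone to an alkene. Two bonds form, C9-C1 and O3-C5, and each links one molecule to the other. C9-N7 drops to a single bond, and C1-C5 drops to a single bond. N7-O3 is drawn as a single bond on both sides, and in the drawn product O3 is bonded to N7 and C5. C1, C9, N7, O3 and C5 stand in one ring in `CCC(=O)[C@H:1]1[C@H:9](C)[N:7](C)[O:3][C@H:5]1C`, where the methyl groups remain on C9, N7 and C5 and the propanoyl group remains on C1. The drawn product carries no formal charges. The shape of the transition state in the calculation is endo, with the propanoyl group pointing to the side of the dipole's middle atom, and s-cis, with the carbonyl oxygen on the same side of its bond to C1 as the double bond C1-C5.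

The path can now be followed from the two partners towards the ring. Unless something else is named, barriers are counted from the complex of the two partners and given in electronic energy, in the gas phase, at B3LYP-D3(BJ)/def2-SVP. The charges are IAO charges and the bond orders are of Wiberg's kind, in the IAO basis. The path has a single stage. The atoms to follow are C9 with C1 and O3 with C5. Where do these pairs stand near the start of the stretch? In the calculation, 3% of the way along the stretch of the path in which the bonds change, the electronic energy at B3LYP-D3(BJ)/def2-SVP in the gas phase lies 3.5 kcal/mol above the complex of the two partners; C9-C1 measures 2.86 Å (bond order 0.03), O3-C5 measures 2.45 Å (0.08). Where does the transition state lie? The transition state is reached at 54% of the stretch of the path in which the bonds change. How far have the bond changes come at that structure? Judged by how far the bond changes have come at the transition state, 43% on average (under 40% early, over 60% late), the transition state is central; the per cent of the stretch says where it lies on the way, which is another measure. How high is the barrier? The calculation gives a barrier of 14.4 kcal/mol in electronic energy above the complex of the two partners at B3LYP-D3(BJ)/def2-SVP in the gas phase. Beside it stands a barrier of 16.6 kcal/mol in electronic energy above the complex of the two partners at ωB97M-V/def2-TZVP//B3LYP-D3(BJ)/def2-SVP in the gas phase. Attention then returns to C9-C1 and O3-C5. On the same path, 76% of the way along the stretch of the path in which the bonds change, the electronic energy at B3LYP-D3(BJ)/def2-SVP in the gas phase lies 7.1 kcal/mol above the complex of the two partners; C9-C1 measures 2.01 Å (bond order 0.62), O3-C5 measures 1.64 Å (0.76). The path goes on beyond the point at 76% of that stretch: the energy there is still 21.7 kcal/mol above the minimum at the product end of the path. The step has a -14.6 kcal/mol reaction energy in electronic energy between the minima at the two ends of the path at B3LYP-D3(BJ)/def2-SVP in the gas phase.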